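Two bonds are at stake in `CC(=O)O/[CH:7]=[CH:9]/[CH2:6][O:8][C:5](C(F)(F)F)=[NH:3]>>CC(=O)O[C@H:7]([CH:9]=[CH2:6])[NH:3][C:5](C(F)(F)F)=[O:8]`: N3-C7 forms and O8-C6 breaks. As drawn, from left to right, this step is a [3,3]-sigmatropic rearrangement of an allylic imidate to an amide (the Overman type). C7 carries the acetoxy group and C5 the trifluoromethyl group. The drawn structures ask for two further changes on each side of the chain: C5-O8 rises to a double bond and N3-C5 drops to a single bond, and C6-C9 rises to a double bond and C9-C7 drops to a single bond. At the saddle point the reacting atoms form a ring of six atoms, in a chair.

How high is that saddle point above the reactant? And is "the barrier" one number at all, or does it shift with the kind of energy, the level and the medium? A sceptic first asks what any quoted figure is a figure of. For this text, the level is ωB97M-V/def2-TZVP//B3LYP-D3(BJ)/def2-SVP in the gas phase, the energies are given in electronic energy and a barrier is counted from the reactant at its lowest located minimum, unless something else is named. On those terms the calculation gives a 32.9 kcal/mol barrier at ωB97M-V/def2-TZVP//B3LYP-D3(BJ)/def2-SVP in the gas phase, in electronic energy, above the reactant at its lowest located minimum.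

What does vibration do to that figure? With the zero-point term included, the step shows a 31.5 kcal/mol barrier at ωB97M-V/def2-TZVP//B3LYP-D3(BJ)/def2-SVP in the gas phase, in electronic energy with zero-point energy, above the reactant at its lowest located minimum. The next quantity needs a definition before it can be trusted. The enthalpy of activation is the enthalpy of the saddle point minus that of the reactant, at constant pressure. Its value here is a 31.1 kcal/mol barrier at ωB97M-V/def2-TZVP//B3LYP-D3(BJ)/def2-SVP in the gas phase, in enthalpy, above the reactant at its lowest located minimum. What, then, of free energy? The calculation places the saddle point at a 33.2 kcal/mol barrier at ωB97M-V/def2-TZVP//B3LYP-D3(BJ)/def2-SVP in the gas phase, in free energy (harmonic, 1 atm), above the reactant at its lowest located minimum. A change of standard state gives a 33.2 kcal/mol barrier at ωB97M-V/def2-TZVP//B3LYP-D3(BJ)/def2-SVP in the gas phase, in free energy (harmonic, 1 M), above the reactant at its lowest located minimum. The low modes remain to be checked, and their treatment brings a 32.5 kcal/mol barrier at ωB97M-V/def2-TZVP//B3LYP-D3(BJ)/def2-SVP in the gas phase, in free energy (low modes after Grimme, 1 atm), above the reactant at its lowest located minimum. With the standard state changed once again, the entry is a 32.5 kcal/mol barrier at ωB97M-V/def2-TZVP//B3LYP-D3(BJ)/def2-SVP in the gas phase, in free energy (low modes after Grimme, 1 M), above the reactant at its lowest located minimum.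

Does the answer depend on the method applied to the structures? Keeping the structures of the saddle point and of the minima on both sides as B3LYP-D3(BJ)/def2-SVP gave them, the barrier in electronic energy above the reactant at its lowest located minimum in the gas phase is 28.4 kcal/mol at B3LYP-D3(BJ)/def2-SVP, 35.1 kcal/mol at M06-2X/def2-TZVP, 32.7 kcal/mol at ωB97X-D/6-311+G(d,p), 34.9 kcal/mol at ωB97X-D/def2-SVP and 32.9 kcal/mol at ωB97M-V/def2-TZVP. Set against the level that supplied the geometries, from B3LYP-D3(BJ)/def2-SVP to M06-2X/def2-TZVP//B3LYP-D3(BJ)/def2-SVP the barrier, counted from the reactant at its lowest located minimum, rises by 6.7 kcal/mol; both barriers are in electronic energy in the gas phase. Next, from B3LYP-D3(BJ)/def2-SVP to ωB97X-D/6-311+G(d,p)//B3LYP-D3(BJ)/def2-SVP the barrier, counted from the reactant at its lowest located minimum, rises by 4.3 kcal/mol; both barriers are in electronic energy in the gas phase. The third comparison is this: from B3LYP-D3(BJ)/def2-SVP to ωB97X-D/def2-SVP//B3LYP-D3(BJ)/def2-SVP the barrier, counted from the reactant at its lowest located minimum, rises by 6.5 kcal/mol; both barriers are in electronic energy in the gas phase.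

Does a surrounding medium alter the height? The barrier, counted from the reactant at its lowest located minimum, falls by 2.7 kcal/mol on the way from the gas phase into a conductor-like polarizable continuum model of acetonitrile, at B3LYP-D3(BJ)/def2-SVP, in electronic energy. Then, the barrier, counted from the reactant at its lowest located minimum, falls by 3.1 kcal/mol on the way from the gas phase into the SMD (solvation model based on density) continuum model of acetonitrile, at B3LYP-D3(BJ)/def2-SVP, in electronic energy. Another solvent remains to be tried: the barrier, counted from the reactant at its lowest located minimum, falls by 1.5 kcal/mol on the way from the gas phase into a conductor-like polarizable continuum model of toluene, at B3LYP-D3(BJ)/def2-SVP, in electronic energy. Its second model completes the check: the barrier, counted from the reactant at its lowest located minimum, falls by 1.5 kcal/mol on the way from the gas phase into the SMD (solvation model based on density) continuum model of toluene, at B3LYP-D3(BJ)/def2-SVP, in electronic energy.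

Where does the step lead? The path ends at `C=C[C@H](NC(=O)C(F)(F)F)OC(C)=O`. The step has a reaction energy of -18.0 kcal/mol at B3LYP-D3(BJ)/def2-SVP in the gas phase, in electronic energy, between the minima at the two ends of the path. It also has a reaction energy of -17.1 kcal/mol at ωB97M-V/def2-TZVP//B3LYP-D3(BJ)/def2-SVP in the gas phase, in electronic energy, between the minima at the two ends of the path.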